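`CC(C)C[C@@:3]1(C)[CH:8]=[CH:6][CH2:2][S:4]1(=O)=O>>CC(C)C/[C:3](C)=[CH:8]/[CH:6]=[CH2:2].O=[S:4]=O`

`C[C@:3]1(c2cc(F)cc(F)c2)[CH:8]=[CH:6][CH2:2][S:4]1(=O)=O>>C/[C:3](c1cc(F)cc(F)c1)=[CH:8]\[CH:6]=[CH2:2].O=[S:4]=O`

The pair shown is made of two reactions of a single class: from left to right as drawn, a cheletropic loss of sulfur dioxide from a 3-sulfolene to a diene each time.

Same core in both the isobutyl member and the 3,5-difluorophenyl member: the left-hand side is one molecule, a five-membered ring of four carbons and one sulfur, with two oxygens on the sulfur, one double bond in the ring and a methyl group on a ring carbon. The right-hand side is two molecules, an open-chain diene and sulfur dioxide. Reading the ring atom by atom gives C3, C8, C6, C2, S4, and back to C3. Gone on the right-hand side are C3-S4 and C2-S4, the two bonds between sulfur and carbon, so S4 with its two oxygens makes up the sulfur dioxide, and C3, C8, C6 and C2 make up the chain of the diene. Along that chain, C3-C8 rises to a double bond, C6-C2 rises to a double bond, and C8-C6 drops to a single bond. The one group changed between the members is the substituent on C3: an isobutyl group in the isobutyl member, a 3,5-difluorophenyl group in the 3,5-difluorophenyl member. On the left-hand side it sits directly on C3, an atom whose bonds change, as the ring carbon bonded to S4. On the right-hand side it sits on the same atom, the end carbon of the diene, directly on the C3-C8 double bond.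

The reaction energies compared come from the single level B3LYP-D3(BJ)/def2-SVP, for the gas phase; one definition serves both members: right-hand side less left-hand side, taken between the separate, relaxed molecules of the two sides; lower means further towards the negative; at 1.0 kcal/mol or less apart, two reaction energies are too close to call; the four numbers rest on the structures optimised at B3LYP-D3(BJ)/def2-SVP, on which the harmonic frequencies are computed at the same level; each free energy is that of ideal gases at 1 atm and 298.15 K; both reactions split one molecule into two; the entropy gained with the new free motion enters only the free energy, with a minus sign.

For the reaction energy in electronic energy the calculation returns 9.6 kcal/mol for the isobutyl member and 5.6 kcal/mol for the 3,5-difluorophenyl member: the 3,5-difluorophenyl member is lower in reaction energy by 4.0 kcal/mol.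

In free energy, -8.9 kcal/mol is computed as the reaction energy of the isobutyl member, -11.5 kcal/mol as that of the 3,5-difluorophenyl member: the 3,5-difluorophenyl member is lower in reaction energy by 2.6 kcal/mol.

Run the 3,5-difluorophenyl member's reaction forwards and the isobutyl member's backwards, on paper: the energy of that exchange is the 3,5-difluorophenyl member's reaction energy less the isobutyl member's.

The step from electronic energy to free energy changes the reaction energy of the isobutyl member by -18.5 kcal/mol and that of the 3,5-difluorophenyl member by -17.1 kcal/mol; the difference between the two changes by 1.4 kcal/mol, from -4.0 kcal/mol to -2.6 kcal/mol.

From 285 reactions of this class 365 pairs were formed and counted: this change of the kind of energy shifts a reaction energy by 16.4 kcal/mol and the difference within a pair by 0.4 kcal/mol, median sizes; in eight pairs out of ten the difference changes by at most 0.8 kcal/mol; for the 269 pairs that can be ranked in electronic energy, the ranking in free energy is the same in 248, reversed in none and too close to call in 21; this pair is part of that count.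

For a pair of the class that was not counted, the difference in free energy can be put equal to the one in electronic energy, a rule that is off by 0.8 kcal/mol or less eight times out of ten; in 248 of the 269 ranked pairs the lower member stays the same; for a single reaction energy the median shift is 16.4 kcal/mol, two times the difference's 0.4 kcal/mol or more; the 0.8 kcal/mol reflects how the differences scatter, not how accurate the harmonic treatment is.

Held against that rule, this pair's difference changes by 1.4 kcal/mol, outside the rule's 0.8 kcal/mol; and the 3,5-difluorophenyl member keeps the lower reaction energy from electronic energy to free energy.

How often such an estimate holds was counted on some computed cases of the class; for further cases it may hold less often.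

B3LYP-D3(BJ)/def2-SVP puts the electronic reaction energies too low: on the same geometries ωB97M-V/def2-TZVP gives +15.9 kcal/mol for the isobutyl member and +13.6 kcal/mol for the 3,5-difluorophenyl member. In free energy, by the same corrections as above, they become -2.6 kcal/mol for the isobutyl member and -3.5 kcal/mol for the 3,5-difluorophenyl member, so there the two reaction energies are too close to rank.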